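`C/[N+:8]([O-:1])=[CH:7]/c1ccccc1Cl.C[C:4]#[CH:9]`

Student: How high is the barrier of this cycloaddition, and how does the number depend on the level that is named with it?

Tutor: Begin with the bonds. C7-C9 forms and O1-C4 forms; these are the two new bonds, and no bond is broken outright. The partners are `C/[N+:8]([O-:1])=[CH:7]/c1ccccc1Cl` and `C[C:4]#[CH:9]`. In the one, O1 carries the negative formal charge, N8 the positive one, and C7 is the carbon that bears the chlorophenyl ring. In the other, C9 is the end of the triple bond with a hydrogen, and C4 is the end with the methyl group. As the new bonds close, C7-N8 drops to a single bond and C9-C4 drops to a double bond. The product is `C[N:8]1[O:1][C:4](C)=[CH:9][C@H:7]1c1ccccc1Cl`, where C4 is attached to O1 and keeps its methyl group. At the saddle point the reacting atoms O1, N8, C7, C9 and C4 form a ring of five atoms.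

Now your question splits into two. What does the climb to that saddle point cost, and what do other levels give for the same structures? A convention is needed before any energy: the level is B3LYP-D3(BJ)/def2-SVP in the gas phase and the energies are given in electronic energy, unless something else is named; a barrier is counted from the separated molecules. The saddle point and the minima on both sides were optimised only there, and the other levels are single points on those structures.

For the barriers themselves, with the saddle point and the minima on both sides kept as optimised at B3LYP-D3(BJ)/def2-SVP, the barrier in electronic energy above the separated molecules in the gas phase comes to 10.7 kcal/mol at B3LYP-D3(BJ)/def2-SVP, 13.6 kcal/mol at PBE0-D3(BJ)/def2-TZVP and 16.1 kcal/mol at ωB97X-D/6-311+G(d,p).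

What about the energy of the whole step? At the level of the geometries the calculation finds a -45.6 kcal/mol reaction energy in electronic energy between the separate, relaxed molecules of the two sides at B3LYP-D3(BJ)/def2-SVP in the gas phase. Next comes a -48.3 kcal/mol reaction energy in electronic energy between the separate, relaxed molecules of the two sides at PBE0-D3(BJ)/def2-TZVP//B3LYP-D3(BJ)/def2-SVP in the gas phase. The third value is a -46.9 kcal/mol reaction energy in electronic energy between the separate, relaxed molecules of the two sides at ωB97X-D/6-311+G(d,p)//B3LYP-D3(BJ)/def2-SVP in the gas phase.

Then the shifts of the barrier, in the same order of levels. As computed, going from B3LYP-D3(BJ)/def2-SVP to PBE0-D3(BJ)/def2-TZVP//B3LYP-D3(BJ)/def2-SVP, in electronic energy in the gas phase, raises the barrier, counted from the separated molecules, by 2.9 kcal/mol. For the remaining level, going from B3LYP-D3(BJ)/def2-SVP to ωB97X-D/6-311+G(d,p)//B3LYP-D3(BJ)/def2-SVP, in electronic energy in the gas phase, raises the barrier, counted from the separated molecules, by 5.4 kcal/mol.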